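Let us start with what stands on the board: `C[S:4][O:7][CH2:3][C:5]#[C:6]CC#N>>C[S@@:4](=[O:7])[C:6](CC#N)=[C:5]=[CH2:3]`. Sulfur S4 carries a methyl group and O7. O7 is joined to the methylene carbon C3, and C3 is attached to the alkyne carbon C5. The other alkyne carbon, C6, carries a cyanomethyl group, so the cyano group stands one carbon away from C6. In the product, S4 is bonded to C6 and keeps both its methyl group and O7, while C3, C5 and C6 make up an allene.

So one bond must form, C6-S4, and one must break, C3-O7. Around these two, C5-C3 rises to a double bond, and O7-S4 rises to a double bond as well. C6-C5 is drawn triple in the reactant and double in the product. At the transition state, the reacting atoms S4, O7, C3, C5 and C6 form a ring of five atoms.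

Now we ask what we mean when we say "the barrier" of this step. How high is the saddle point? How far does that number move when we keep the geometries and change the level? And how far does it move when a continuum medium enters?

We fix our convention here: barriers are counted from the reactant at its lowest located minimum; unless something else is named they are given in electronic energy, in the gas phase, at ωB97M-V/def2-TZVP//B3LYP-D3(BJ)/def2-SVP. On that footing, the calculation gives a barrier of 18.5 kcal/mol in electronic energy above the reactant at its lowest located minimum at ωB97M-V/def2-TZVP//B3LYP-D3(BJ)/def2-SVP in the gas phase.

Now we keep the structures and write the levels side by side. On the geometries optimised at B3LYP-D3(BJ)/def2-SVP, the saddle point's and those of the minima on both sides, the barrier in electronic energy above the reactant at its lowest located minimum in the gas phase comes to 18.7 kcal/mol at B3LYP-D3(BJ)/def2-SVP, 21.2 kcal/mol at B3LYP/6-31G(d), 16.9 kcal/mol at B3LYP-D3(BJ)/6-31G(d), 23.4 kcal/mol at M06-2X/6-311+G(d,p) and 18.5 kcal/mol at ωB97M-V/def2-TZVP.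

Each of these can also be read as a shift from the level that supplied the geometries. For the same saddle point and the same minima, going from B3LYP-D3(BJ)/def2-SVP to B3LYP/6-31G(d)//B3LYP-D3(BJ)/def2-SVP, in electronic energy in the gas phase, raises the barrier, counted from the reactant at its lowest located minimum, by 2.5 kcal/mol. In the same way, going from B3LYP-D3(BJ)/def2-SVP to B3LYP-D3(BJ)/6-31G(d)//B3LYP-D3(BJ)/def2-SVP, in electronic energy in the gas phase, lowers the barrier, counted from the reactant at its lowest located minimum, by 1.9 kcal/mol. The remaining shift on our board concerns a different functional and basis set: going from B3LYP-D3(BJ)/def2-SVP to M06-2X/6-311+G(d,p)//B3LYP-D3(BJ)/def2-SVP, in electronic energy in the gas phase, raises the barrier, counted from the reactant at its lowest located minimum, by 4.7 kcal/mol.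

Two media remain, each treated with two continuum models. With the first medium, going from the gas phase to a conductor-like polarizable continuum model of acetonitrile at B3LYP-D3(BJ)/def2-SVP, in electronic energy, raises the barrier, counted from the reactant at its lowest located minimum, by 1.5 kcal/mol, and going from the gas phase to the SMD (solvation model based on density) continuum model of acetonitrile at B3LYP-D3(BJ)/def2-SVP, in electronic energy, raises the barrier, counted from the reactant at its lowest located minimum, by 1.8 kcal/mol. With the second, going from the gas phase to a conductor-like polarizable continuum model of toluene at B3LYP-D3(BJ)/def2-SVP, in electronic energy, moves the barrier, counted from the reactant at its lowest located minimum, by 0.8 kcal/mol, which counts as about the same, and going from the gas phase to the SMD (solvation model based on density) continuum model of toluene at B3LYP-D3(BJ)/def2-SVP, in electronic energy, raises the barrier, counted from the reactant at its lowest located minimum, by 1.1 kcal/mol.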